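I start with the fork. The same two molecules go in both times: the furan `N#C[c:9]1[cH:2][cH:5]o[cH:4]1`, which carries a cyano group on C9, and the alkyne `N#C[C:7]#[CH:8]`, which carries a cyano group on C7 and a hydrogen on C8. The furan offers its two carbons next to the ring oxygen, C5 and C4. The alkyne offers C7 and C8. Two ways to pair them exist.

Path 1 is `N#C[c:9]1[cH:2][cH:5]o[cH:4]1.N#C[C:7]#[CH:8]>>N#C[C:9]1=[CH:2][C@@H:5]2O[C@H:4]1[C:7](C#N)=[CH:8]2`. Here C5-C8 forms and C4-C7 forms. C4 is the ring carbon next to C9. The substituted alkyne carbon thus ends up beside the substituted side of the furan, as the product `N#CC1=C[C@H]2C=C(C#N)[C@@H]1O2` displays.

Path 2 is `N#C[c:9]1[cH:2][cH:5]o[cH:4]1.N#C[C:7]#[CH:8]>>N#C[C:9]1=[CH:2][C@H:5]2O[C@@H:4]1[CH:8]=[C:7]2C#N`. Here C5-C7 forms and C4-C8 forms. Now the substituted alkyne carbon goes to C5, on the other side of the oxygen bridge, and the product is `N#CC1=C[C@H]2O[C@@H]1C=C2C#N`.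

The rest I can read off both drawings alike. C2-C9 rises to a double bond. C5-C2 drops to a single bond. C9-C4 drops to a single bond. The triple bond of the alkyne becomes a double bond. At each transition state the reacting atoms form a ring of six atoms. Both products are oxygen-bridged bicycles with two cyano groups.

My questions, then. How evenly do the two new bonds grow on each path? Where along the way does each transition state lie? How high is each barrier from the common zero? How does the energy of the two products compare?

I take the bonding at the transition states before any energy. A convention is needed: the bond orders are of Wiberg's kind, in the IAO basis and the charges are IAO charges, at B3LYP-D3(BJ)/def2-SVP. On position, the transition state is early in both paths. Next I set down what the two saddle points share: the two paths are about the same in the mean share of their change in bond order that the two forming bonds have made, the charge on C5 and the charge on C4, all at the transition state. That leaves the evenness of the bond changes. There, the synchronicity at the transition state of path 2, 0.61, is smaller than that at the transition state of path 1, 0.79. Which bond of path 2 carries that unevenness? The calculation finds that at the transition state of path 2, C5-C7 is less advanced than C4-C8.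

Now the alkyne carbons. Path 1 has a charge of -0.16 e on C8 at the transition state of path 1 and a charge of -0.10 e on C7. Path 2 has a charge of -0.15 e on C8 at the transition state of path 2 and a charge of -0.09 e on C7.

Now I need energies, and one more convention: barriers are counted from the separated molecules; unless something else is named they are given in electronic energy, in the gas phase, at ωB97M-V/def2-TZVP//B3LYP-D3(BJ)/def2-SVP. For the two climbs, the barrier in electronic energy above the separated molecules at ωB97M-V/def2-TZVP//B3LYP-D3(BJ)/def2-SVP in the gas phase on path 2, 24.0 kcal/mol, and that on path 1, 23.9 kcal/mol, are about the same. As for the gap, the barrier in electronic energy above the separated molecules at ωB97M-V/def2-TZVP//B3LYP-D3(BJ)/def2-SVP in the gas phase of path 1 and that of path 2 lie 0.1 kcal/mol apart, which counts as about the same. On the verdict, path 1 and path 2 lie too close to name a winner.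

What about the product side? In the computed energies, the reaction energy in electronic energy between the separate, relaxed molecules of the two sides at ωB97M-V/def2-TZVP//B3LYP-D3(BJ)/def2-SVP in the gas phase on path 2, -17.3 kcal/mol, and that on path 1, -16.8 kcal/mol, are about the same.

One check remains: the same two barriers at the level of the geometries themselves. There, the barrier in electronic energy above the separated molecules at B3LYP-D3(BJ)/def2-SVP in the gas phase on path 2, 17.9 kcal/mol, is lower than that on path 1, 20.1 kcal/mol.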